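Start with what you can read off the drawing, the groups on and next to the reacting atoms: `CNN(N)[CH2:8][CH:1](N)[OH:9]>>N[CH:1]=[O:9].CNN(N)[CH3:8]`. A class here gathers steps in which the same bonds change; in this step a carbon-hydrogen bond forms, a carbon-carbon bond breaks, a hydrogen-oxygen bond breaks and a carbon-oxygen single bond becomes a double bond; its fellow members are steps that start from one molecule, from two public data sets, recomputed here. The sorting looks at the changing bonds and at which of them share an atom, at nothing beyond in the molecule; the members hold up to 10 non-hydrogen atoms.

What do you see on C1? You see a hydroxyl group, made up of O9 and H9, an amino group and one hydrogen. And next door? C8 is a methylene carbon, bonded to C1 on one side and on the other to the central nitrogen of a chain of three nitrogens. That central nitrogen also bears a terminal amino group and a methylamino group. Which bonds change, then? Take H9: O9-H9 breaks and C8-H9 forms, which hands that hydrogen from oxygen to carbon. C1-C8 breaks, and the one molecule comes apart into two. C1-O9 rises to a double bond. What do the reacting atoms make at the saddle point? C1, O9, H9 and C8 form a ring of four atoms there. What is new on the right of the arrow? One product is formamide, and in the other C8 is a methyl group on the central nitrogen.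

Measured from the minimum at the reactant end of the path, the two barriers share one level, B3LYP-D3(BJ)/def2-SVP in the gas phase, which also gave geometries and harmonic frequencies; in this class one molecule passes through the saddle point. No vibration is ever at rest; what all of them keep at absolute zero is the zero-point energy, and its change enters the barrier. In electronic energy the barrier is 66.2 kcal/mol, with zero-point energy 61.5 kcal/mol: this step's correction comes to -4.7 kcal/mol. Four in five of 191 counted steps of the class show a correction from -5.7 kcal/mol to -3.9 kcal/mol, median -4.9 kcal/mol; this step's correction lies inside that range. On a further step of the class take 4.9 kcal/mol off the electronic barrier and keep a margin of 1.0 kcal/mol: that held in at least four of five counted steps. For this step the median correction gives 61.3 kcal/mol, the computed barrier 61.5 kcal/mol: a gap of 0.2 kcal/mol, inside the margin.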